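Look first at what sits on the reacting atoms. For the isobutyl member the drawing is `[CH:4]#[N+:1][NH-:6].CC(C)C[C:5]#[CH:3]>>CC(C)C[c:5]1[cH:4][n:1][nH:6][cH:3]1`. The partner `[CH:4]#[N+:1][NH-:6]` has a hydrogen on C4 and a hydrogen on N6, with N1 between them. The alkyne `[CH:3]#[C:5]CC(C)C` has a hydrogen on its end carbon C3 and the isobutyl group on C5. Two bonds form, C4-C5 and N6-C3, and the product `CC(C)Cc1cn[nH]c1` carries the group on a ring of five atoms.

The second member uses the same partner with the alkyne `[CH:3]#[C:5]c1c(F)c(F)c(F)c(F)c1F`, and its product is `Fc1c(F)c(F)c(-[c:5]2[cH:4][n:1][nH:6][cH:3]2)c(F)c1F`. The one change is the group on C5, an atom that gains a bond: a saturated isobutyl chain joined through a methylene in one case, a pentafluorophenyl ring joined directly in the other. C3, C4 and N6 carry the same atoms in both.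

From these structures a forecaster would ask how well the filled orbital of the dipole could feed the empty orbital of the alkyne. The forecaster reasoned that an alkyl group should leave the alkyne a weak acceptor. It reasoned that the pentafluorophenyl ring should conjugate with the triple bond and lower the accepting orbital. The forecaster argued that the five fluorines should pull electron density away. Both effects would make that alkyne the more electrophilic one. The forecaster expected the pentafluorophenyl member to have the lower barrier. It guessed a size for the gap as well.

Energies are given in electronic energy at ωB97M-V/def2-TZVP//B3LYP-D3(BJ)/def2-SVP in the gas phase and a barrier is counted from the separated molecules, unless something else is named. As to the order of the two members, the blind forecast that the pentafluorophenyl member would have the lower barrier holds: the barrier in electronic energy above the separated molecules at ωB97M-V/def2-TZVP//B3LYP-D3(BJ)/def2-SVP in the gas phase for the isobutyl member, 10.6 kcal/mol, is higher than that for the pentafluorophenyl member, 8.0 kcal/mol. The blind forecast of 3.0 kcal/mol for the gap by which the pentafluorophenyl member would lie below the other, both barriers taken in electronic energy above the separated molecules at ωB97M-V/def2-TZVP//B3LYP-D3(BJ)/def2-SVP in the gas phase, came out 0.4 kcal/mol too large, which counts as a hit. In the calculation, the barrier in electronic energy above the separated molecules at ωB97M-V/def2-TZVP//B3LYP-D3(BJ)/def2-SVP in the gas phase of the isobutyl member lies 2.6 kcal/mol above that of the pentafluorophenyl member. The barrier in electronic energy above the separated molecules at B3LYP-D3(BJ)/def2-SVP in the gas phase for the pentafluorophenyl member, 5.2 kcal/mol, is lower than that for the isobutyl member, 7.8 kcal/mol.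

What do the two transition states look like? In each, the reacting atoms form a ring of five atoms. Charges are IAO charges and bond orders are Wiberg bond orders in the IAO basis, at B3LYP-D3(BJ)/def2-SVP. The group stands on C5. The bond to ask about now is C4-C5, then N6-C3. C4-C5 and N6-C3 are about equally far along at the transition state of the isobutyl member, and at the transition state of the pentafluorophenyl member, N6-C3 and C4-C5 are about equally far along. The transition state is early in both members. The two members are about the same in the share of its change in bond order that C4-C5 has made, the share of its change in bond order that N6-C3 has made, the charge on C4 and the charge on N6, all at the transition state.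

The step ends in the ring product, and for that end point the reaction energy in electronic energy between the separate, relaxed molecules of the two sides at ωB97M-V/def2-TZVP//B3LYP-D3(BJ)/def2-SVP in the gas phase for the pentafluorophenyl member, -113.3 kcal/mol, is lower than that for the isobutyl member, -109.0 kcal/mol.

That leaves the two alkyne carbons at the transition state. On C5, the carbon that bears the group, the calculation has a charge of -0.05 e on C5 at the transition state of the isobutyl member and a charge of -0.07 e on C5 at the transition state of the pentafluorophenyl member. At the end carbon, the charge on C3 at the transition state of the isobutyl member, -0.23 e, is more negative than that at the transition state of the pentafluorophenyl member, -0.17 e.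

Does the charge on C3 at the transition state go along with the barrier?

In this pair the lower barrier in electronic energy above the separated molecules at ωB97M-V/def2-TZVP//B3LYP-D3(BJ)/def2-SVP in the gas phase goes with the less negative charge on C3 at the transition state.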